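Student: In `C[N:5]([SiH3:6])[C:9](OCC#N)=[O:8]>>C/[N:5]=[C:9](\OCC#N)[O:8][SiH3:6]`, which bonds have to be made and broken, and what sits at the reacting atoms?

Tutor: Si6-O8 has to form and Si6-N5 has to break. As drawn, from left to right, this step is a 1,3-shift of a silyl group from nitrogen to oxygen. The reactant, `C[N:5]([SiH3:6])[C:9](=[O:8])OCC#N`, is a carbamate: N5 bears a methyl group, the silyl group and C9, and Si6 carries three hydrogens. C9 is the carbonyl carbon, double-bonded to O8 and singly bonded to the ester oxygen of a cyanomethyl group. In the product, `C/[N:5]=[C:9](/[O:8][SiH3:6])OCC#N`, N5 bears the methyl group and C9 alone. N5-C9 rises to a double bond. C9-O8 drops to a single bond, and O8 carries Si6. C9 in the product holds N5 and two oxygens, one bearing the silyl group, the other the cyanomethyl group.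

By reaction energy is meant the difference between the reactant and the product, each at its lowest located minimum; both levels are run on one set of geometries, from B3LYP-D3(BJ)/def2-SVP; the comparison is of electronic energies in the gas phase. The reaction energy of this step is 12.6 kcal/mol at B3LYP/def2-SVP, 13.5 kcal/mol at B3LYP-D3(BJ)/def2-SVP, a shift of +0.9 kcal/mol. In this class, with 198 steps counted, the median shift is +1.9 kcal/mol, with eight of ten between +1.0 kcal/mol and +3.6 kcal/mol; among those counted, this step lies under that span. For a further step in this class, its reaction energy at B3LYP/def2-SVP plus 1.9 kcal/mol stands for the one at B3LYP-D3(BJ)/def2-SVP; 1.7 kcal/mol is the margin, that span's farthest reach from its median; the margin tells how well the one level can stand in for the other in this class, not how accurate either is. Applied to this step, the rule turns 12.6 kcal/mol into 14.5 kcal/mol (plus 1.9 kcal/mol); at B3LYP-D3(BJ)/def2-SVP the calculation gives 13.5 kcal/mol, a gap of 1.0 kcal/mol, inside the margin; since the margin is the span's longer side, a step beyond the end nearer the median can still lie inside it.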